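The bonds to break and to remake in `C=[C:9]1[CH-:2][C@H:3](C)[N+:5]1(N)N>>C=[C:9](/[CH:2]=[CH:3]\C)[N:5](N)N` are N5-C3 and C2-C3. In this step a carbon-nitrogen bond breaks and a carbon-carbon single bond becomes a double bond; the steps of its class, steps that start from one molecule, taken from a public data set and computed anew, all share this pattern of bonds between the same elements. The class takes in which changing bonds share an atom and leaves out all else in a structure; in size the members go up to 10 non-hydrogen atoms.

What is the reactant? It is a neutral molecule built on a four-membered ring of three carbon atoms and one nitrogen atom. The ring runs from C9 to C2, on to C3 and N5, and closes from N5 back to C9.

Where do the formal charges stand? N5 carries the positive charge and C2 the negative one, and the two balance. N5 has four bonds: two in the ring, to C3 and C9, and two to amino groups outside it. C2 bears one hydrogen.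

What sits at the other two ring carbons? C3 bears a methyl group and a hydrogen and is a drawn stereocentre. C9 bears a methylene group outside the ring, attached by a double bond.

What does the step do to this ring? N5-C3 breaks and the ring opens. C2-C3 rises to a double bond.

What is new in the product? It is an open chain with no formal charges. The new double bond has C9 and the methyl group on the same side as drawn, each of C2 and C3 bears one hydrogen, and N5 is a neutral nitrogen with three single bonds, to C9 and the two amino groups.

The two barriers are taken from the minimum at the reactant end of the path; one level serves throughout, B3LYP-D3(BJ)/def2-SVP, for geometries and harmonic frequencies too; free energies are for an ideal gas at 1 atm, 298.15 K; in this class one molecule passes through the saddle point. The Gibbs free energy of activation is the electronic barrier plus the changes in zero-point energy and thermal enthalpy, plus the entropy term, which is minus the temperature times the change in entropy. In electronic energy the barrier is 10.5 kcal/mol, in free energy 9.4 kcal/mol: this step's correction comes to -1.1 kcal/mol. Over 74 counted steps of the class: a median correction of -1.0 kcal/mol, -1.6 kcal/mol to -0.5 kcal/mol for four in five; this step's correction lies inside that range. The rule to carry over: electronic barrier less 1.0 kcal/mol gives the barrier in free energy, within 0.6 kcal/mol for at least four in five counted steps. Applied here the rule yields 9.5 kcal/mol, the calculation 9.4 kcal/mol; that leaves 0.1 kcal/mol, which is inside the margin.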